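One bond has to be made in `C[C:3](/[CH:7]=[N:1]/c1ccc(Cl)cc1)=[N+:8]=[N-:4]>>C[c:3]1[cH:7][n:1](-c2ccc(Cl)cc2)[n:4][n:8]1`, and that bond is N1-N4; no bond has to be broken. As drawn, from left to right, this step is a ring closure of an alpha-diazoimine to a 1,2,3-triazole. The reactant is an open chain that runs N1, C7, C3, N8, N4, with N1 and N4 at its two ends. N1 bears the chlorophenyl group, C3 bears the methyl group, and C7 bears one hydrogen. As drawn, N1-C7 is a double bond and C7-C3 a single bond; N8 carries a formal positive charge and N4 a formal negative charge. The product `C[c:3]1[cH:7][n:1](-c2ccc(Cl)cc2)[n:4][n:8]1` holds a five-membered ring and carries no formal charges. In that ring N1-N4 closes the sequence of atoms, and each substituent stays on its atom: the methyl group on C3, the chlorophenyl group on N1. The hydrogen on C7 stays in place as well, and the chlorine stays on the benzene ring, on the carbon across from the link to N1. No atom enters or leaves: reactant and product are isomers, so the whole change is a reorganisation of bonds within one molecule.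

In what follows, by bond order is meant the Wiberg bond order in the IAO basis. Besides N1-N4, the bonds C7-C3, N1-C7 and N8-N4 change in the same step: the order of C7-C3 goes up, and the orders of N1-C7 and N8-N4 go down. Energies are given in electronic energy at B3LYP-D3(BJ)/def2-SVP in the gas phase, unless something else is named, and a barrier is counted from the minimum at the reactant end of the path. Where along the path does the transition state lie? The transition state lies at 29% of the stretch of the path in which the bonds change, and judged by how far the bond changes have come, the transition state is early. The bond to look at there is N1-N4, between the two chain ends: 29% into the stretch of the path in which the bonds change, the electronic energy at B3LYP-D3(BJ)/def2-SVP in the gas phase stands at 6.7 kcal/mol above the minimum at the reactant end of the path; N1-N4 is 2.29 Å long (bond order 0.30). The path has a barrier in electronic energy above the minimum at the reactant end of the path at B3LYP-D3(BJ)/def2-SVP in the gas phase that comes to 6.7 kcal/mol. Beside it stands a barrier in electronic energy above the minimum at the reactant end of the path at ωB97M-V/def2-TZVP//B3LYP-D3(BJ)/def2-SVP in the gas phase that comes to 9.0 kcal/mol.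

In how many stages do the bonds change on the way from the reactant end to the product end? Along the path the bonds change in one stage. At which point of the stretch is the new bond N1-N4 half changed? N1-N4 is half changed at 62% of the stretch of the path in which the bonds change. Then the pair N1 and N4 comes up again, with N1-N4 as the bond to read: 98% into the stretch of the path in which the bonds change, the electronic energy at B3LYP-D3(BJ)/def2-SVP in the gas phase stands at 12.3 kcal/mol below the minimum at the reactant end of the path; N1-N4 is 1.44 Å long (bond order 1.13). At 98% of that stretch the path is not yet at its end: the energy there lies 8.2 kcal/mol above the minimum at the product end of the path. The step has a -20.5 kcal/mol reaction energy in electronic energy between the minima at the two ends of the path at B3LYP-D3(BJ)/def2-SVP in the gas phase.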